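What sits on the reacting atoms? The step as drawn is `c1ccc([C:5]#[N+:4][S-:9])cc1.C[C:7]#[C:6]CO>>C[c:7]1[c:5](-c2ccccc2)[n:4][s:9][c:6]1CO`. C5 carries a phenyl ring and is bonded to N4, and N4 is bonded to S9, the terminal atom with the negative formal charge. C6 and C7 are the two alkyne carbons: C7 carries a methyl group and C6 a hydroxymethyl group. Two bonds must form, C5-C7 and S9-C6. The product holds a five-membered ring. The step drawn here, read from left to right, is a 1,3-dipolar cycloaddition of a nitrile sulfide to an alkyne.

Before any number, what should these structures lead one to expect? The forecaster reasoned that the nitrile sulfide was a fragile, high-energy dipole that would react readily. The forecaster judged the alkyne only modestly activated and its two substituents a small added cost. The phenyl group was expected to give up part of its conjugation on the way to the saddle point. The forecaster concluded that the barrier should reflect a balance of these effects. The reaction energy should be strongly negative, because two pi bonds would be traded for two sigma bonds. The forecaster reasoned that the new ring would gain delocalization and that the unstable dipole would enlarge the release of energy.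

How high is the saddle point, and measured how? The setting, unless another is named: electronic energy, ωB97M-V/def2-TZVP//B3LYP-D3(BJ)/def2-SVP, the gas phase, with a barrier measured from the separated molecules. The calculation assigns the step a barrier that comes to 12.5 kcal/mol in electronic energy above the separated molecules at ωB97M-V/def2-TZVP//B3LYP-D3(BJ)/def2-SVP in the gas phase. The blind forecast of 12.0 kcal/mol for the barrier in electronic energy above the separated molecules at ωB97M-V/def2-TZVP//B3LYP-D3(BJ)/def2-SVP in the gas phase came out 0.5 kcal/mol too low, which counts as a hit.

Can the count start anywhere else? The reactant end of the path is a minimum of its own, and it carries a barrier that comes to 21.5 kcal/mol in electronic energy above the complex of the two partners at ωB97M-V/def2-TZVP//B3LYP-D3(BJ)/def2-SVP in the gas phase. How far apart do the two zeros lie on the geometry's own footing? Counted from the complex of the two partners the barrier in electronic energy at B3LYP-D3(BJ)/def2-SVP in the gas phase is 11.2 kcal/mol higher than counted from the separated molecules. Keep basis-set superposition in mind: with a double-zeta basis, partners that sit close use each other's basis functions, so the complex and the saddle point both come out a few kcal/mol too low relative to the separated molecules.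

What happens when the structures stay and the method changes? One set of structures, the saddle point and the minima on both sides as optimised at B3LYP-D3(BJ)/def2-SVP, gives a barrier in electronic energy above the separated molecules in the gas phase of 8.9 kcal/mol at B3LYP-D3(BJ)/def2-SVP, 18.1 kcal/mol at B3LYP/6-31G(d), 8.8 kcal/mol at B3LYP-D3(BJ)/6-31G(d), 14.9 kcal/mol at ωB97X-D/def2-TZVP and 12.5 kcal/mol at ωB97M-V/def2-TZVP. Each change can then be set against the starting method. Going from B3LYP-D3(BJ)/def2-SVP to B3LYP/6-31G(d)//B3LYP-D3(BJ)/def2-SVP, in electronic energy in the gas phase, raises the barrier, counted from the separated molecules, by 9.2 kcal/mol. Restoring the dispersion term in that small basis gives a second comparison: going from B3LYP-D3(BJ)/def2-SVP to B3LYP-D3(BJ)/6-31G(d)//B3LYP-D3(BJ)/def2-SVP, in electronic energy in the gas phase, moves the barrier, counted from the separated molecules, by 0.1 kcal/mol: the two values count as about the same. The third comparison takes a different functional: going from B3LYP-D3(BJ)/def2-SVP to ωB97X-D/def2-TZVP//B3LYP-D3(BJ)/def2-SVP, in electronic energy in the gas phase, raises the barrier, counted from the separated molecules, by 6.0 kcal/mol.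

Does the medium move the barrier? At B3LYP-D3(BJ)/def2-SVP, in electronic energy, a conductor-like polarizable continuum model of acetonitrile in place of the gas phase raises the barrier, counted from the separated molecules, by 2.2 kcal/mol. Then, at B3LYP-D3(BJ)/def2-SVP, in electronic energy, the SMD (solvation model based on density) continuum model of acetonitrile in place of the gas phase raises the barrier, counted from the separated molecules, by 3.2 kcal/mol. A second solvent comes next: at B3LYP-D3(BJ)/def2-SVP, in electronic energy, a conductor-like polarizable continuum model of toluene in place of the gas phase raises the barrier, counted from the separated molecules, by 1.1 kcal/mol. Finally, at B3LYP-D3(BJ)/def2-SVP, in electronic energy, the SMD (solvation model based on density) continuum model of toluene in place of the gas phase raises the barrier, counted from the separated molecules, by 2.8 kcal/mol.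

Where does the step lead? The step has a reaction energy of -83.1 kcal/mol in electronic energy between the separate, relaxed molecules of the two sides at ωB97M-V/def2-TZVP//B3LYP-D3(BJ)/def2-SVP in the gas phase. The blind forecast of -68.0 kcal/mol for the reaction energy in electronic energy between the separate, relaxed molecules of the two sides at ωB97M-V/def2-TZVP//B3LYP-D3(BJ)/def2-SVP in the gas phase came out 15.1 kcal/mol too high. The path has a reaction energy of -74.1 kcal/mol in electronic energy between the minima at the two ends of the path at ωB97M-V/def2-TZVP//B3LYP-D3(BJ)/def2-SVP in the gas phase. The same path also has a reaction energy of -65.4 kcal/mol in electronic energy between the minima at the two ends of the path at B3LYP-D3(BJ)/def2-SVP in the gas phase.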